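For the reaction `c1cc2C(=O)N(C(c2cc1)=O)CCOC(N(C(=O)c1[c:5]([Cl:8])nccc1)c1ccc(Br)cc1)=S.c1cc[n-:9]c1>>c1n[c:5](-[n:9]2cccc2)c(C(N(c2ccc(cc2)Br)C(OCCN2C(=O)c3c(cccc3)C2=O)=S)=O)cc1.[Cl-:8]`, how large is the barrier, and how long are C5-N9 and C5-Cl8 in the transition state?

The forecaster's first thought on seeing the structures was that C5 should be well activated. It reasoned that the adjacent ring nitrogen could take up negative charge, and that the neighbouring carbonyl group should withdraw further electron density. It judged the pyrrolide to be a delocalised and fairly weak nucleophile with its charge spread over the ring, and it expected the attack to need real distortion. The forecaster assumed that chloride should be a better leaving group than pyrrolide, and it expected any addition intermediate to lose chloride readily. It expected an exergonic step, and it inferred that C5-Cl8 should be moderately stretched and C5-N9 partly formed. The forecaster argued that strong activation should lower the barrier, while the soft nucleophile and the partial loss of charge-dipole attraction between the two partners should raise it.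

The step is an attack of an anionic nucleophile on an aromatic carbon that carries a halogen.

The drawing shows C5 between the ring nitrogen and the ring carbon that bears the carbonyl group, with Cl8 attached on the reactant side and N9 on the product side. C5-N9 forms and C5-Cl8 breaks in the same step.

The energies come next. The origin of the structures and energies is OrbMol v2, which is a neural network potential. Gas-phase free energy (1 atm, 298 K, low modes treated after Grimme) is meant, measured from the partners' complex, where nothing else is named. Over the whole step, the calculation gives a -35.6 kcal/mol reaction energy, between the path's two minima, the products staying together as one complex. For the climb itself, the computed value is a barrier of 7.4 kcal/mol. The blind forecast of 14.0 kcal/mol for the barrier was 6.6 kcal/mol too high. A single starting conformer lies behind the barrier.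

Next come the bonds at the saddle point. GFN2-xTB yielded the Wiberg bond orders and the charges. That picture has C5-N9 with a bond order of 0.28 at the transition state, beside C5-Cl8 with a bond order of 0.97. On the charges, the pyrrolide has given up charge at the saddle point, and the substrate has taken up charge at the transition state.

Now the distances, one bond at a time. For the carbon-nitrogen bond, the optimised structures show C5-N9 at 1.41 Å at the product end of the path. Beside that stands a C5-N9 distance of 2.21 Å in the transition state. The guess of 1.90 Å for C5-N9 came out 0.31 Å too short. For the carbon-chlorine bond, the computation gives a C5-Cl8 separation of 1.74 Å at the reactant end. Against that stands a C5-Cl8 distance of 1.75 Å at the transition state. The forecast of 2.05 Å for C5-Cl8 came out 0.30 Å too long. The potential was trained to match ωB97M-V/def2-TZVPD. A correction fitted to DFT on like steps lowered the energy of the saddle point by three tenths of a kcal/mol.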